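The 4-cyanophenyl member: `C[C:10]([CH3:7])=[CH:2][C-:4](C)[N+:3]#[C:8]c1ccc(C#N)cc1>>C[C:10](=[CH2:7])/[CH:2]=[C:4](C)\[N:3]=[CH:8]\c1ccc(C#N)cc1`
The ethyl member: `CC[C:8]#[N+:3][C-:4](C)[CH:2]=[C:10](C)[CH3:7]>>CC/[CH:8]=[N:3]/[C:4](C)=[CH:2]\[C:10](C)=[CH2:7]`

Each of the two reactions drawn here, read from left to right, is a [1,6] shift of hydrogen from a methyl group, cis to the dipole on the far carbon of the vinyl group, to the nitrile carbon of a C-vinyl nitrile ylide, giving a 2-azatriene.

The single change between the two structures is the group on C8: a 4-cyanophenyl group in the 4-cyanophenyl member, an ethyl group in the ethyl member. Everything else in the two drawings is identical. Each reactant is a nitrile ylide with the formal plus charge on N3 and the formal minus charge on C4. C8 is the nitrile carbon, bonded to N3 and to the varied group. C4 carries a methyl group and the vinyl unit, with C2 as its near carbon and C10 as its far carbon. C10 carries two methyl groups, and C7 is the carbon of the one that gives up hydrogen.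

In both members H7-C7 breaks and H7-C8 forms. Along the chain, C7-C10 rises to a double bond, C2-C4 rises to a double bond, C10-C2 drops to a single bond and N3-C8 drops from a triple to a double bond.

The varied group sits directly on C8, the atom that takes up H7. In the 4-cyanophenyl member a carbon of the benzene ring is bonded to C8, and the cyano group stands para to that carbon, further off from the reacting atoms. In the ethyl member the methylene of the ethyl group is bonded to C8.

Each product is a neutral azatriene: C7 is a terminal methylene on C10, C10 and C4 each carry a methyl group, and C8 bears the former H7 and the varied group.

Electronic energy and the gas phase apply to every barrier here; which barrier is the lower is said only for gaps over 1.0 kcal/mol; the two barriers have the same kind of zero: the reactant at its lowest located minimum; the energies at both levels rest on the geometries optimised at B3LYP-D3(BJ)/def2-SVP.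

The 4-cyanophenyl member comes to a barrier of 10.1 kcal/mol at B3LYP-D3(BJ)/def2-SVP, the ethyl member to one of 11.0 kcal/mol; with 0.9 kcal/mol between the two, the barriers are too close to call.

At ωB97M-V/def2-TZVP the calculation gives 12.6 kcal/mol for the 4-cyanophenyl member and 14.1 kcal/mol for the ethyl member; between the two lies a gap of 1.5 kcal/mol, the 4-cyanophenyl member being the lower.

The barriers move by +2.5 kcal/mol for the 4-cyanophenyl member and by +3.1 kcal/mol for the ethyl member between B3LYP-D3(BJ)/def2-SVP and ωB97M-V/def2-TZVP; with its sign, as the ethyl member's barrier less the 4-cyanophenyl member's, the gap reads +0.9 kcal/mol and then +1.5 kcal/mol: a move of 0.6 kcal/mol.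

Taking the counted pairs of the class together, 123 pairs of 113 reactions, a single barrier moves by a median of 2.9 kcal/mol, the gap of a pair by a median of 0.4 kcal/mol, signs left aside; eight of ten gaps stay within 0.7 kcal/mol; 40 of the pairs have a gap that is called at B3LYP-D3(BJ)/def2-SVP: at ωB97M-V/def2-TZVP the order is kept in 31 of these, turned round in none and too close to call in 9; this pair is one of those counted.

When a further pair of the class is taken up, carry the gap over from B3LYP-D3(BJ)/def2-SVP to ωB97M-V/def2-TZVP unchanged and allow 0.7 kcal/mol, which covers eight cases of ten; a barrier by itself moves by 2.9 kcal/mol in the median, at least twice as far as a gap (0.4 kcal/mol); none of these numbers says how accurate either level is.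

With 0.6 kcal/mol, the move of this pair's gap lies within the allowance of 0.7 kcal/mol; and an order that cannot be called at B3LYP-D3(BJ)/def2-SVP is called at ωB97M-V/def2-TZVP: the lower barrier is the 4-cyanophenyl member's.

How often such an estimate holds was counted on some computed cases of the class; for further cases it may hold less often.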